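Which bonds change in this step, how high is its barrier, and what do I allow for on a next step of its kind?

Start with the drawing, and read off which groups sit on the reacting atoms: `C/[N+:9]([O-:8])=[CH:2]/c1ccccc1F.C[C:3]#[CH:7]>>C[N:9]1[O:8][C:3](C)=[CH:7][C@@H:2]1c1ccccc1F`. As drawn, from left to right, this step is a 1,3-dipolar cycloaddition of a nitrone to an alkyne.

Take the nitrone on the left. N9 carries a methyl group and a formal positive charge, and O8, bonded to N9, carries the formal negative charge. N9 is double-bonded to C2. C2 bears one hydrogen and an ortho-fluorophenyl group, with the fluorine on the ring carbon next to the one joined to C2. So the nitrone presents a chain of three atoms, O8, N9 and C2, and its two ends are O8 and C2.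

Now the alkyne. C3 and C7 are joined by a triple bond. C3 bears a methyl group and C7 bears a hydrogen, so the two ends of the triple bond are distinct.

Next, match the ends as the drawing does. C2 meets C7, the end with the hydrogen, and O8 meets C3, the end with the methyl group. C2-C7 forms, and O8-C3 forms. These are the two bonds that form, and no bond breaks. C2-N9 drops to a single bond. C7-C3 drops from a triple bond to a double bond. N9-O8 is drawn as a single bond on both sides.

The product holds a new ring through N9, O8, C3, C7 and C2, with its double bond between C3 and C7, and no formal charges remain. C2, now a stereocentre as drawn, bears its hydrogen and the ortho-fluorophenyl group.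

Both barriers are electronic energies in the gas phase, counted from the separated molecules, on geometries from B3LYP-D3(BJ)/def2-SVP. This step's barrier is 11.7 kcal/mol at B3LYP-D3(BJ)/def2-SVP and 16.3 kcal/mol at B3LYP-D3(BJ)/def2-TZVP: it moves by +4.6 kcal/mol. Among the 194 steps of its class computed alike the median move is +4.6 kcal/mol; between +3.8 kcal/mol and +5.4 kcal/mol lie eight of ten: this step lies inside that span. In eight of ten or more of these steps the class's median, added to the barrier at B3LYP-D3(BJ)/def2-SVP, gave the barrier at B3LYP-D3(BJ)/def2-TZVP to within 0.8 kcal/mol: on a next step of the class computed alike allow for that much. For this step too the sum came within the allowance: 16.3 kcal/mol, 0.0 kcal/mol from its barrier at B3LYP-D3(BJ)/def2-TZVP.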